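I start with what is drawn. The methoxymethyl reaction is `COC[C:6](=[C:2]=[O:10])[C:7](C)=[O:5].C[C:8]#[CH:1]>>COC[c:6]1[c:2](=[O:10])[cH:1][c:8](C)[o:5][c:7]1C`. C6 carries the methoxymethyl group and sits between C2 and C7. C2 is the ketene carbon and holds O10. C7 holds O5 and a methyl group. In propyne, C8 carries a methyl group and C1 carries a hydrogen. The second ketene is `C[C:7](=[O:5])[C:6](C(F)(F)F)=[C:2]=[O:10]`, with a trifluoromethyl group on C6. Propyne stays as it is. That is the one change.

Which bonds must form? I commit to two: O5-C8 and C2-C1. The product `COC[c:6]1[c:7](C)[o:5][c:8](C)[cH:1][c:2]1=[O:10]` holds a six-membered ring. C6 is in neither new bond. It stands next to C2, one end of C2-C1. The varied group sits on an atom next to a forming bond. That atom takes no new bond itself.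

What would the change do, going by the structures alone? The forecaster reasoned that propyne would feed electron density into a low-lying empty orbital of the ketene. The trifluoromethyl group should pull electron density out of the conjugated atoms and lower that orbital. The methoxymethyl group was thought to be a weak donor with its oxygen insulated by a methylene. The forecaster expected that group to leave the orbital where it was. The trifluoromethyl group might also make the planar arrangement of the acetyl arm slightly harder and trim its gain. The forecaster expected the trifluoromethyl member to have the lower barrier by a gap trimmed in that way.

A word on the energies: barriers are counted from the separated molecules; unless something else is named they are given in electronic energy, in the gas phase, at ωB97M-V/def2-TZVP//B3LYP-D3(BJ)/def2-SVP. On the direction: the blind forecast that the trifluoromethyl member would have the lower barrier holds: the barrier in electronic energy above the separated molecules at ωB97M-V/def2-TZVP//B3LYP-D3(BJ)/def2-SVP in the gas phase for the methoxymethyl member, 20.3 kcal/mol, is higher than that for the trifluoromethyl member, 19.1 kcal/mol. The blind forecast of 2.0 kcal/mol for the gap by which the trifluoromethyl member would lie below the other, both barriers taken in electronic energy above the separated molecules at ωB97M-V/def2-TZVP//B3LYP-D3(BJ)/def2-SVP in the gas phase, came out 0.8 kcal/mol too large, which counts as a hit. Side by side, the barrier in electronic energy above the separated molecules at ωB97M-V/def2-TZVP//B3LYP-D3(BJ)/def2-SVP in the gas phase of the trifluoromethyl member lies 1.2 kcal/mol below that of the methoxymethyl member.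

Now each transition state. I ask about C2-C1 next, the forming bond with one end beside C6. For progress along a bond, the bond orders are of Wiberg's kind, in the IAO basis, at B3LYP-D3(BJ)/def2-SVP. At the transition state of the methoxymethyl member, C2-C1 is further along than O5-C8. I turn to the trifluoromethyl member: C2-C1 is further along than O5-C8 at the transition state of the trifluoromethyl member. Then the shares of change across both forming bonds: the two members are about the same in the mean share of their change in bond order that the two forming bonds have made, the share of its change in bond order that O5-C8 has made and the share of its change in bond order that C2-C1 has made, all at the transition state. How evenly do the bonds change? I note a synchronicity of 0.47 at the transition state of the methoxymethyl member and a synchronicity of 0.42 at the transition state of the trifluoromethyl member. Where on the path do these points stand? The transition state is early in both members. Where does the step end? The reaction energy in electronic energy between the separate, relaxed molecules of the two sides at ωB97M-V/def2-TZVP//B3LYP-D3(BJ)/def2-SVP in the gas phase for the trifluoromethyl member, -57.1 kcal/mol, is higher than that for the methoxymethyl member, -59.2 kcal/mol. Back to the barriers once more: the barrier in electronic energy above the separated molecules at B3LYP-D3(BJ)/def2-SVP in the gas phase for the methoxymethyl member, 13.4 kcal/mol, is higher than that for the trifluoromethyl member, 12.0 kcal/mol.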